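`CCOC(=O)[C@H:2]1[CH:9]=[N:4][CH2:1]1>>CCOC(=O)/[CH:2]=[CH:9]\[N:4]=[CH2:1]`

`c1ccc(C[C@@H:2]2[CH:9]=[N:4][CH2:1]2)cc1>>c1ccc(C/[CH:2]=[CH:9]\[N:4]=[CH2:1])cc1`

As drawn, from left to right, either reaction is a four-electron ring opening of a 1-azetine.

The single change between the two structures is the group on C2: an ethoxycarbonyl group in the ethoxycarbonyl member, a benzyl group in the benzyl member. The ethoxycarbonyl group is joined to the ring through its carbonyl carbon, the benzyl group through its methylene carbon, which links the ring to a phenyl group. Both reactants are azetines: four-membered rings of three carbons and one nitrogen, with one double bond inside the ring. Round the ring, C2 carries one hydrogen and the varied group, C9 is a methine carbon, N4 is the ring nitrogen, double-bonded to C9, and C1 is a methylene carbon bonded to N4 and C2. In both reactions the ring bond C2-C1 breaks and no new bond forms between separate atoms. In the same step, C2-C9 rises to a double bond, N4-C1 rises to a double bond, and C9-N4 drops to a single bond. The varied group therefore sits directly on an atom of the breaking bond. Each product is an open chain with C1 as its methylene end and the varied group at its other end, on C2, drawn cis to N4 across the C2-C9 double bond.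

At 1.0 kcal/mol or less a gap counts as too close to call; no structure is optimised anew for the other kind of energy: geometries and harmonic frequencies are those of B3LYP-D3(BJ)/def2-SVP; the two barriers have one kind of zero: the reactant at its lowest located minimum; the level B3LYP-D3(BJ)/def2-SVP and the gas phase hold for every barrier here; 298.15 K and 1 atm, ideal gas, are the conditions of the free energies. For the ethoxycarbonyl member the barrier in electronic energy is 31.6 kcal/mol, for the benzyl member it is 38.4 kcal/mol: the ethoxycarbonyl member has the lower one, by 6.8 kcal/mol. In free energy the barrier is 30.8 kcal/mol for the ethoxycarbonyl member and 36.9 kcal/mol for the benzyl member, a gap of 6.1 kcal/mol with the ethoxycarbonyl member as the lower. Between electronic energy and free energy the two barriers move by -0.8 kcal/mol (the ethoxycarbonyl member) and -1.5 kcal/mol (the benzyl member); the benzyl member's barrier less the ethoxycarbonyl member's makes a gap of +6.8 kcal/mol before the change and of +6.1 kcal/mol after, a move of 0.7 kcal/mol. Among 399 counted pairs that 336 reactions of the class form, by size, the median move is 1.6 kcal/mol for a barrier and 0.3 kcal/mol for a gap, and eight gaps of ten move by 0.7 kcal/mol or less; 266 of the pairs have a gap that is called in electronic energy: in free energy the order is kept in 251 of these, turned round in none and too close to call in 15; the count holds this pair too. When a further pair of the class is taken up, the gap in electronic energy carries over to free energy as it is, within 0.7 kcal/mol in eight cases of ten; the barriers themselves move at least twice as far: 1.6 kcal/mol in the median against 0.3 kcal/mol; none of these numbers says how accurate the harmonic treatment is. This pair's gap moves by 0.7 kcal/mol, within the 0.7 kcal/mol that eight of ten keep; the ethoxycarbonyl member has the lower barrier in electronic energy and in free energy alike: the order holds.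

How often such an estimate holds was counted on some computed cases of the class; for further cases it may hold less often.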